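`c1cc([C+]([CH:6]=[CH2:9])[CH:2]=[CH2:3])co1`

Both reactions close the same ring. Each starts from a cation whose central carbon carries two vinyl arms, one running through C2 to the methylene end C3, the other through C6 to the methylene end C9. C9-C3 forms between those two ends. C2-C3 drops to a single bond, and C9-C6 drops to a single bond as well. The drawn product has a five-membered carbon ring, with the positive charge drawn on C6: `c1cc([C+]([CH:6]=[CH2:9])[CH:2]=[CH2:3])co1>>c1cc(C2=[CH:2][CH2:3][CH2:9][CH+:6]2)co1`.

What differs is one attachment. The third substituent on the central carbon is a furyl ring, joined through its position three in `C=C[C+](C=C)c1ccoc1`, the 3-furyl member, and through its position two in `C=C[C+](C=C)c1ccco1`, the 2-furyl member. In the 2-furyl member the ring carbon bound to the cation centre is itself bonded to the ring oxygen. In the 3-furyl member one ring carbon lies between them.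

Where does that group sit relative to the reacting atoms? The central carbon is an end of none of the three bonds named above. It is bonded to C2 and to C6, and C3 and C9 lie one atom beyond those.

Does the point of attachment reach the barrier? Does it reach the charges at the ends of the new bond, the place of the saddle point on the path, the energy of the whole step?

The barrier comes up for answer at once. Energies are given in electronic energy at ωB97M-V/def2-TZVP//B3LYP-D3(BJ)/def2-SVP in the gas phase, unless something else is named, and a barrier is counted from the reactant at its lowest located minimum. In the calculation, from the 3-furyl member to the 2-furyl member the barrier in electronic energy above the reactant at its lowest located minimum at ωB97M-V/def2-TZVP//B3LYP-D3(BJ)/def2-SVP in the gas phase goes up by 2.9 kcal/mol, from 14.3 kcal/mol to 17.2 kcal/mol.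

At the transition state, the atoms to ask about are C9 and C3, the two ends of the one bond that forms. The bond orders are of Wiberg's kind, in the IAO basis and the charges are IAO charges, at B3LYP-D3(BJ)/def2-SVP. In the optimised structures, the two members are about the same in the charge on C9 and the charge on C3, all at the transition state.

Where on the path does the saddle point lie? For its place between the two ends of the step, the transition state is central in both members.

Where does the step end? Each product keeps the furyl group on the old central carbon, now a ring atom doubly bonded to C2. For the whole step, the reaction energy in electronic energy between the separate, relaxed molecules of the two sides at ωB97M-V/def2-TZVP//B3LYP-D3(BJ)/def2-SVP in the gas phase for the 2-furyl member, -7.1 kcal/mol, is higher than that for the 3-furyl member, -10.6 kcal/mol.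

How do the barriers look with the energies of the geometry optimisation itself? There, the barrier in electronic energy above the reactant at its lowest located minimum at B3LYP-D3(BJ)/def2-SVP in the gas phase for the 2-furyl member, 19.4 kcal/mol, is higher than that for the 3-furyl member, 16.1 kcal/mol.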